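`[CoH:1]<-1(<-[CH:5](C[C@H]2C[C@@H]([C@H](c3ccccc3)O)CO[C@@H]2c2ccccc2)=[CH2:3]1)(<-[C-]#[O+])(<-[P:4](C)(c1ccccc1)C)<-[C-]#[O+]`

The tetrahydropyran ring comes through this step untouched, along with its phenyl group, its hydroxybenzyl arm and the methylene tether that runs to C5. All the action sits at the metal end of that tether, where a terminal alkene meets a cobalt hydride. The step reads: `[CoH:1]<-1(<-[CH:5](C[C@H]2C[C@@H]([C@H](c3ccccc3)O)CO[C@@H]2c2ccccc2)=[CH2:3]1)(<-[C-]#[O+])(<-[P:4](C)(c1ccccc1)C)<-[C-]#[O+]>>[Co:1](<-[C-]#[O+])(<-[P:4](c1ccccc1)(C)C)(<-[C-]#[O+])[C@H:5](C[C@@H]1[C@H](OC[C@H]([C@@H](O)c2ccccc2)C1)c1ccccc1)[CH3:3]`. An arrow marks a ligand atom that lends electrons to the metal, and arrows from neighbouring carbons stand for one side-on hold. In the starting complex Co1 bears dimethylphenylphosphine and two carbon monoxide ligands. Beside them on the metal sit the hydride H1 and the alkene C5-C3, whose C3 end is a bare methylene and whose C5 end carries the tether. On the right of the drawing, C5 holds Co1, the tether and a new methyl group built from C3. What happens here is an insertion of an alkene into a cobalt-hydrogen bond that gives the branched alkyl. The alkene starts lined up with the bond from Co1 to H1. On Co1, P4 starts opposite H1, and at the end it stands beside H1. The source of energies and structures is OrbMol v2 (a neural network potential); OrbMol v2 was fitted to ωB97M-V/def2-TZVPD, and a small network taught at this level on like steps corrected geometries and energies alike. The complex was taken as a singlet at all three points. C3-H1 forms while Co1-H1 and Co1-C3 turn into an agostic contact. At the end H1 and C3 are held by Co1 in an agostic contact, which the drawing omits.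

The forecaster was given the structures, the type of step, the method and a remark on the start, but no number. The forecaster judged that the hydride already held the alkene in place, leaving little reorganisation to do, and it reasoned that hydrogen, a small group able to keep bonding to the metal as it moved, would pass through a low, four-centred saddle point. It expected the phosphine to weaken and polarise the bond to H1, and the carbonyls to make the alkene more receptive. It judged that crowding between the new secondary alkyl and the phosphine would raise the barrier slightly. It reasoned that the metal would lose the side-on donation but gain from the new carbon-hydrogen bond and a nearby contact filling the vacant site, which left the step only mildly downhill. It expected a saddle point early to central, with H1 bridging Co1 and C3 and its bond to the metal stretched only a little.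

Now for the calculation. The zero is the starting minimum, in gas-phase electronic energy. The step climbs over a 2.9 kcal/mol barrier. The path was followed from one initial conformer. The guess for the barrier, 7.0 kcal/mol, ended up 4.1 kcal/mol too high. The same top leaves 4.1 kcal/mol for the reverse step. And where does the step settle? The step ends 1.2 kcal/mol below its start. The guess for the end minus the start, -3.0 kcal/mol, ended up 1.8 kcal/mol too low.

How far has H1 travelled at the top? At the top C3-H1 is 1.59 Å, at the finish 1.17 Å. The guess of 1.68 Å for C3-H1 in the transition structure came out 0.09 Å too long. What of the bond it is leaving? At the top Co1-H1 stands at 1.50 Å; it is 1.48 Å at the outset and 1.74 Å at the finish. On Co1-H1 in the transition state the forecaster gave 1.53 Å, which is 0.03 Å too long. How does the metal hold the alkene carbons along the way? Co1-C3 is 2.22 Å at the outset, 2.13 Å at the top and 2.20 Å at the finish. At the top Co1-C5 is 2.09 Å, at the finish 1.97 Å. And the alkene itself? C5-C3 passes from 1.36 Å at the outset to 1.40 Å at the top and to 1.50 Å at the finish. What shape does the moving hydrogen trace at the top? At the top the angle C5-Co1-H1 comes to 87°, and the angle Co1-H1-C3 measures 87° at the top. Co1-P4 passes from 2.20 Å at the outset to 2.17 Å at the top and to 2.16 Å at the finish.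

Some caveats before you lean on these figures. One barrier of the step, forward or back, lies near the error of the method. Electronic energies include no zero-point energy, while a hydrogen moves in this step. Forms with the ligands rearranged were not computed. No other reactive group of the molecule was tried. The calculation did not choose which carbon ends on cobalt; the drawing set it.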